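Which bonds have to be made and broken, named atom by atom, in `[BH3-:6][NH3+:7].C[Si](C)(C)C[CH:8]=[O:4]>>[BH2:6][NH2:7].C[Si](C)(C)C[CH2:8][OH:4]`? As drawn, from left to right, this step is a transfer of two hydrogens from an amine borane to a carbonyl group.

What is the list of changes? Two bonds form, H7-O4 and H6-C8. Two bonds break, H7-N7 and B6-H6. C8-O4 drops to a single bond.

Where do the two hydrogens start? In the amine borane `[BH3-:6][NH3+:7]`, B6 and N7 are bonded to each other, and each of these two atoms bears three hydrogens. H6 is one of the three on B6, and H7 is one of the three on N7. As drawn, B6 carries a formal negative charge and N7 a formal positive charge, and the molecule as a whole is neutral.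

Where do they go? The partner is the aldehyde `C[Si](C)(C)C[CH:8]=[O:4]`. C8 bears one hydrogen, a double bond to O4 and a methylene carbon. O4 is bonded to C8 alone. The methylene carbon links C8 to a trimethylsilyl group, a silicon atom with three methyl groups. None of the bonds of the methylene carbon or of the silicon atom changes in this step.

Which atom receives which hydrogen? The two reactants are drawn as separate molecules, with no bond between them. H7 passes from N7 to O4, and H6 passes from B6 to C8.

What is new in the products? The alcohol `C[Si](C)(C)C[CH2:8][OH:4]` has a hydroxyl group at O4, and C8 now bears two hydrogens. In `[BH2:6][NH2:7]`, B6 and N7 each bear two hydrogens, and the formal charges of the drawing are gone.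

Electronic energies in the gas phase, barriers from the complex of the two partners; both levels on geometries from B3LYP-D3(BJ)/def2-SVP. From the separated molecules this step's barrier at B3LYP-D3(BJ)/def2-SVP reads 0.2 kcal/mol; they first bind to a complex 16.2 kcal/mol below them, and from that complex the barriers here are counted. Keep basis-set superposition in mind: with a double-zeta basis, partners that sit close use each other's basis functions, so the complex and the saddle point both come out a few kcal/mol too low relative to the separated molecules. This step's barrier reads 16.4 kcal/mol at B3LYP-D3(BJ)/def2-SVP and 19.0 kcal/mol at ωB97M-V/def2-TZVP, a move by +2.6 kcal/mol. The class's own record, 155 steps computed alike: a median move of +3.4 kcal/mol, eight of ten from +2.4 kcal/mol to +4.3 kcal/mol: this step lies inside that span. The barrier at B3LYP-D3(BJ)/def2-SVP with the class's median added came within 1.0 kcal/mol of the barrier at ωB97M-V/def2-TZVP in eight of ten or more of these steps: allow for as much on a next step of the class. This step's own sum, 19.8 kcal/mol, misses its barrier at ωB97M-V/def2-TZVP by 0.8 kcal/mol: within the allowance; taken as it is, the barrier at B3LYP-D3(BJ)/def2-SVP misses that at ωB97M-V/def2-TZVP by 2.6 kcal/mol; this step is one of the 155 steps counted.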